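Student: In what way do the bonds of `NCC1(N)CC1` and `C=N` rearrange on the way to `[H]/N=C(\CN)CCNC`, and how high is the climb?

Start with what the drawings show. The first partner, `NC[C:6]1([NH2:2])C[CH2:4]1`, is a ring of three carbon atoms. One of them, C6, carries two groups: an aminomethyl group and an amino group whose nitrogen is N2 and whose hydrogen is H2. C4 is a methylene member of that ring, bonded directly to C6. The second partner, `[NH:8]=[CH2:9]`, holds nothing but a carbon-nitrogen double bond between N8 and the methylene carbon C9. In the product `[H]/[N:2]=[C:6](\CN)C[CH2:4][NH:8][CH3:9]` the small ring is gone. The bond C4-C6 breaks and the bond N2-H2 breaks. The bond C4-N8 forms and the bond C9-H2 forms. C6-N2 rises to a double bond, and C9-N8 drops to a single bond. The atoms H2, N2, C6, C4, N8 and C9 make up a ring of six at the transition state.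

What would one expect from these drawings alone? The forecaster reasoned that the lone pair on N2 could feed into the ring bond at C6 and weaken it. It reasoned that C4 would therefore drift away from C6 while N8 was still distant, so that C4-C6 would change before C4-N8. The hydrogen shift to C9 was expected to trail the changes among the heavy atoms, and the forecaster concluded that a path over one transition state would show two stages. The forecaster thought that stretching a ring bond and moving a hydrogen onto a carbon atom would cost energy that the opening of the ring would only partly repay. The forecaster pictured the transition state as balanced between the breaking ring bond and the forming bonds, and it should then be central.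

Now to the calculation, with two conventions to fix. On energies, barriers are counted from the complex of the two partners; unless something else is named they are given in electronic energy, in the gas phase, at B3LYP-D3(BJ)/def2-SVP. On the bonds, by bond order is meant the Wiberg bond order in the IAO basis, by charge the IAO charge.

Walk the path from the reactant end, and look at the ring bond and at the gap between C4 and N8: at 5% of the stretch of the path in which the bonds change the electronic energy at B3LYP-D3(BJ)/def2-SVP in the gas phase is 33.3 kcal/mol above the complex of the two partners, with C9-H2 at 2.27 Å (bond order 0.01), C4-N8 at 2.35 Å (0.07), N2-H2 at 1.02 Å (0.91), C4-C6 at 1.77 Å (0.81).

Next, keep an eye on H2, which sits between N2 and C9, and go on to the top of the path: at 52% of that stretch the energy is 60.1 kcal/mol, with C9-H2 at 1.64 Å (bond order 0.22), C4-N8 at 2.06 Å (0.49), N2-H2 at 1.12 Å (0.68), C4-C6 at 2.14 Å (0.36).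

The top of the path stands as a barrier of 60.1 kcal/mol in electronic energy above the complex of the two partners at B3LYP-D3(BJ)/def2-SVP in the gas phase. With the second functional on the same geometries the calculation gives a barrier of 72.8 kcal/mol in electronic energy above the complex of the two partners at ωB97M-V/def2-TZVP//B3LYP-D3(BJ)/def2-SVP in the gas phase.

On the height, the blind forecast of 38.0 kcal/mol for the barrier in electronic energy above the complex of the two partners at B3LYP-D3(BJ)/def2-SVP in the gas phase was 22.1 kcal/mol too low.

Where the top lies is the next matter: the blind forecast that the transition state would be central does not hold: judged by how far the bond changes have come, the transition state is early.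

The forecast that the path would run in two stages does not hold: the path has a single stage.

That leaves the sequence of the two bonds at C4, where the forecast that C4-C6 would change before C4-N8 along the path has the numbers leaning its way: they put C4-C6 ahead, though not by enough on every measure for a firm call.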